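Let us look at what hangs on the reacting atoms in `C/[CH:3]=[CH:1]/[CH:8]=[CH:7]/Cl.COC(=O)C[CH:2]=[O:6]>>COC(=O)C[C@@H:2]1[C@H:3](C)[CH:1]=[CH:8][C@H:7](Cl)[O:6]1`. In the chain on the left, C3 carries a methyl group and C7 carries the chlorine, while C1 and C8 bear hydrogen alone. In the partner, C2 is double-bonded to O6 and carries one hydrogen, and a methylene group joins C2 to the ester group.

What must change can be read straight from the drawing. C3-C2 forms and C7-O6 forms. C2-O6 drops to a single bond, C3-C1 and C8-C7 drop to single bonds, and C1-C8 rises to a double bond. The product holds a six-membered ring with O6 as its one oxygen.

The step drawn here, read from left to right, is a hetero-Diels-Alder reaction of a diene with a heterodienophile.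

The saddle point and the minima on both sides are optimised at B3LYP-D3(BJ)/def2-SVP, and every other level is a single point on those geometries. At the saddle point the reacting atoms form a ring of six atoms, and the structure is endo. So we have two questions on the board. How high is the barrier, and how far does that number differ from level to level?

Here the level is B3LYP-D3(BJ)/def2-SVP in the gas phase, energies are told in electronic energy and a barrier is measured from the separated molecules, save where something else is named. Our starting point is a 20.1 kcal/mol barrier at B3LYP-D3(BJ)/def2-SVP in the gas phase, in electronic energy, above the separated molecules. We take the other basis set now, in its two forms, and the calculation has a 28.8 kcal/mol barrier at B3LYP/6-31G(d)//B3LYP-D3(BJ)/def2-SVP in the gas phase, in electronic energy, above the separated molecules. Beside it we write a 19.8 kcal/mol barrier at B3LYP-D3(BJ)/6-31G(d)//B3LYP-D3(BJ)/def2-SVP in the gas phase, in electronic energy, above the separated molecules. Back on the basis set of the geometry, with another functional, we find an 18.2 kcal/mol barrier at PBE0-D3(BJ)/def2-SVP//B3LYP-D3(BJ)/def2-SVP in the gas phase, in electronic energy, above the separated molecules. The remaining single point has its own functional and its own basis set, and there we find a 24.5 kcal/mol barrier at ωB97M-V/def2-TZVP//B3LYP-D3(BJ)/def2-SVP in the gas phase, in electronic energy, above the separated molecules.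

Now the reaction energies, in the same sequence. We begin with a reaction energy of -30.0 kcal/mol at B3LYP-D3(BJ)/def2-SVP in the gas phase, in electronic energy, between the separate, relaxed molecules of the two sides. The next entry is a reaction energy of -18.8 kcal/mol at B3LYP/6-31G(d)//B3LYP-D3(BJ)/def2-SVP in the gas phase, in electronic energy, between the separate, relaxed molecules of the two sides. Beside it we note a reaction energy of -29.3 kcal/mol at B3LYP-D3(BJ)/6-31G(d)//B3LYP-D3(BJ)/def2-SVP in the gas phase, in electronic energy, between the separate, relaxed molecules of the two sides. Then comes a reaction energy of -37.1 kcal/mol at PBE0-D3(BJ)/def2-SVP//B3LYP-D3(BJ)/def2-SVP in the gas phase, in electronic energy, between the separate, relaxed molecules of the two sides. The board closes this column with a reaction energy of -29.7 kcal/mol at ωB97M-V/def2-TZVP//B3LYP-D3(BJ)/def2-SVP in the gas phase, in electronic energy, between the separate, relaxed molecules of the two sides.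

Now we hold each barrier against the geometry's own level, taking the levels in the same sequence. From B3LYP-D3(BJ)/def2-SVP to B3LYP/6-31G(d)//B3LYP-D3(BJ)/def2-SVP the barrier, counted from the separated molecules, rises by 8.7 kcal/mol; both barriers are in electronic energy in the gas phase. For the second entry, from B3LYP-D3(BJ)/def2-SVP to B3LYP-D3(BJ)/6-31G(d)//B3LYP-D3(BJ)/def2-SVP the barrier, counted from the separated molecules, moves by 0.3 kcal/mol: the two values count as about the same; both barriers are in electronic energy in the gas phase. Turning to the other functional, from B3LYP-D3(BJ)/def2-SVP to PBE0-D3(BJ)/def2-SVP//B3LYP-D3(BJ)/def2-SVP the barrier, counted from the separated molecules, falls by 1.9 kcal/mol; both barriers are in electronic energy in the gas phase. And for the remaining single point, from B3LYP-D3(BJ)/def2-SVP to ωB97M-V/def2-TZVP//B3LYP-D3(BJ)/def2-SVP the barrier, counted from the separated molecules, rises by 4.4 kcal/mol; both barriers are in electronic energy in the gas phase.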